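What happens to the bonds in this step, and how far does its barrier depend on the calculation behind it?

Start with the drawing, and with the groups on the reacting atoms: `C[n:5]1[n:6][n:2][c:7](-c2ccccc2C2CC2)[n:9]1>>C[N-:5][N+:9]#[C:7]c1ccccc1C1CC1.[N:6]#[N:2]`. The step drawn here, read from left to right, is a loss of dinitrogen from a 2,5-disubstituted tetrazole to a nitrile imine.

Take the reactant first. Its ring is five-membered, with four nitrogens and one carbon. Going round it, N5 is bonded to N6, N6 to N2, N2 to C7, C7 to N9, and N9 back to N5. Two of these ring atoms carry a substituent. N5 bears a methyl group. C7 bears a phenyl ring, and that phenyl ring has a cyclopropyl group on the carbon next to the one attached to C7. N6, N2 and N9 carry nothing beyond their ring bonds. The phenyl ring and the cyclopropyl group are drawn the same on both sides of the arrow.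

Now read off the change. Two ring bonds break: C7-N2 and N5-N6. These two bonds share no atom, and between them they separate the pair N6 and N2 from the remaining ring atoms N5, N9 and C7. The pair departs as dinitrogen, `[N:6]#[N:2]`, with N6-N2 drawn as a triple bond. The five-membered ring is gone. In the other product, `C[N-:5][N+:9]#[C:7]c1ccccc1C1CC1`, C7-N9 is drawn as a triple bond, N9 carries a formal positive charge and N5 a formal negative charge. In that product N5 still bears its methyl group and stays bonded to N9, and C7 still bears the phenyl ring with its cyclopropyl group.

The geometries come from B3LYP-D3(BJ)/def2-SVP; the barriers, electronic energies in the gas phase, count from the reactant at its lowest located minimum. Between M06-2X/def2-TZVP and ωB97M-V/def2-TZVP this step's barrier moves by +1.4 kcal/mol: from 48.9 kcal/mol to 50.3 kcal/mol. Its class, 171 steps computed alike, has a median of +1.3 kcal/mol for that change, with eight of ten from +0.7 kcal/mol to +1.8 kcal/mol: this step lies inside that span. In eight of ten or more of these steps the class's median, added to the barrier at M06-2X/def2-TZVP, gave the barrier at ωB97M-V/def2-TZVP to within 0.6 kcal/mol: on a next step of the class computed alike allow for that much. For this step too the sum came within the allowance: 50.2 kcal/mol, 0.1 kcal/mol from its barrier at ωB97M-V/def2-TZVP; with nothing added the two barriers lie 1.4 kcal/mol apart; this step is one of the 171 steps counted.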